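`C[B:2](C)[C@H:8]1[CH:9]=[CH:3][CH:4]=[C:5]1c1ccncc1`

B2-C5 has to be made and B2-C8 has to be broken, and the reaction as drawn is `C[B:2](C)[C@H:8]1[CH:9]=[CH:3][CH:4]=[C:5]1c1ccncc1>>C[B:2](C)[C@@:5]1(c2ccncc2)[CH:8]=[CH:9][CH:3]=[CH:4]1`. As drawn, from left to right, this step is a [1,5]-sigmatropic shift of a boryl group around a cyclopentadiene ring.

One neutral molecule goes in and one neutral molecule comes out, and the two are isomers. Going round the five-membered carbon ring of the reactant, one meets C8, C9, C3, C4 and C5, and C5 is bonded back to C8. C8 is the saturated ring carbon: it carries one hydrogen and the boron atom B2. Boron has three bonds, two to methyl groups and one to the ring. The two double bonds of the diene are C3-C9 and C5-C4. C9, C3 and C4 each carry one hydrogen. C5 carries no hydrogen; it bears a pyridine ring, joined through the carbon opposite the pyridine nitrogen. That nitrogen carries no substituent, and no bond from it to boron is drawn. None of the pyridine atoms is labelled, and none of its bonds stands among those that change.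

One bond forms and one breaks, as named at the start, and four further bonds in the five-membered ring change their order in the same step. C3-C9 drops to a single bond, and so does C5-C4. C8-C9 rises to a double bond, and so does C4-C3. Each hydrogen stays on its own carbon.

In the product `C[B:2](C)[C:5]1(c2ccncc2)[CH:8]=[CH:9][CH:3]=[CH:4]1`, C5 is the saturated ring carbon, and it now bears boron, the pyridine ring and its two ring neighbours. C8 now bears one hydrogen on a double bond, and the new diene runs through C8, C9, C3 and C4.

Counted from the reactant at its lowest located minimum; in this class one molecule passes through the saddle point; all at B3LYP-D3(BJ)/def2-SVP, geometries and harmonic frequencies too, as an ideal gas at 298.15 K and 1 atm. Added here are the changes in zero-point energy and thermal enthalpy and the entropy term, which is minus the temperature times the change in entropy. The barrier goes from 9.6 kcal/mol in electronic energy to 10.6 kcal/mol in free energy: by +1.0 kcal/mol. One molecule keeps its translation and nearly all its rotation: the entropy term alone comes to +1.7 kcal/mol. 46 reactions of the class are counted: their median correction is +0.8 kcal/mol, and four of five run from +0.3 kcal/mol to +1.2 kcal/mol; here it lies inside that range. For a further reaction of the class: its electronic barrier plus 0.8 kcal/mol, margin 0.5 kcal/mol: enough in at least four of five counted reactions. This reaction's own sum, 10.4 kcal/mol, misses the computed 10.6 kcal/mol by 0.2 kcal/mol: inside the margin.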